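`[CH:8]#[N+:6][NH-:5].C[C:7]([N+](=O)[O-])=[CH2:2]`

Start with what you can read off the drawing. C7 carries a nitro group and a methyl group, and a double bond joins it to C2, a plain methylene end. On the other molecule, C8 bears one hydrogen and a triple bond to N6, which has a formal positive charge. N5, next to N6, bears one hydrogen and a formal negative charge. Partner A is `[CH:8]#[N+:6][NH-:5]`, which bears N5, N6 and C8, and partner B is `[CH2:2]=[C:7](C)[N+](=O)[O-]`, which bears C2 and C7.

As drawn, from left to right, this step is a 1,3-dipolar cycloaddition of a nitrile imine to an alkene.

Which bonds have to form? Two of them: C8-C7 and N5-C2. C7-C2 drops to a single bond, and C8-N6 drops to a double bond. The drawn product is a five-membered ring with the nitro and methyl groups both on C7.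

What would you expect from these structures? The forecaster reasoned that N5 would be the nucleophilic end of partner A. It reasoned that the nitro group on C7 would pull electron density out of the double bond and make C2 the electrophilic site. The contact between N5 and C2 should therefore dominate the early part of the path, and that bond should be the more developed one at the transition state. C8-C7 was expected to stay comparatively long, since C7 would be becoming quaternary next to its methyl and nitro groups. The forecaster thought that a small, unsubstituted partner A and a strongly activated partner B should react easily, and it guessed a figure for the barrier on that ground.

Now go to the transition state, a ring of five reacting atoms. How long are the new contacts there? The optimised structure has C8-C7 at 2.37 Å and N5-C2 at 2.25 Å at the transition state. The forecast of 2.45 Å for C8-C7 came out 0.08 Å too long, which counts as a hit. The forecast of 2.15 Å for N5-C2 came out 0.10 Å too short, which counts as a hit. For comparison, the product end has a C8-C7 distance of 1.52 Å at the product end of the path and an N5-C2 distance of 1.47 Å.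

Now for bond orders and charges: charges are IAO charges and bond orders are Wiberg bond orders in the IAO basis, at B3LYP-D3(BJ)/def2-SVP. How far has each forming bond come? C8-C7 stands at 22% of its change in bond order at the transition state, and N5-C2 stands at 29% of its change in bond order. The blind forecast that N5-C2 would be further along than C8-C7 at the transition state has the numbers leaning in its favour: they put N5-C2 ahead, though not by enough on every measure for a firm call. The three bonds already present stand at a bond order of 2.18 for C8-N6 at the transition state, a bond order of 1.59 for C7-C2 and a bond order of 1.46 for N6-N5.

Where does that place the saddle point on the path? On average the two forming bonds stand at 26% of their change in bond order, and the saddle point is early. Along the path the bonds change in one stage, with a synchronicity of 0.87 at the transition state.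

Which partner gives electrons? Partner A has given up 0.12 e of charge at the transition state, and partner B has taken up 0.12 e of charge at the transition state.

How high is the climb? You need the convention for that: barriers are counted from the complex of the two partners; unless something else is named they are given in electronic energy, in the gas phase, at ωB97M-V/def2-TZVP//B3LYP-D3(BJ)/def2-SVP. The calculation gives a barrier in electronic energy above the complex of the two partners at ωB97M-V/def2-TZVP//B3LYP-D3(BJ)/def2-SVP in the gas phase that comes to 10.4 kcal/mol. The blind forecast of 9.0 kcal/mol for the barrier in electronic energy above the complex of the two partners at ωB97M-V/def2-TZVP//B3LYP-D3(BJ)/def2-SVP in the gas phase came out 1.4 kcal/mol too low, which counts as a hit.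

And where does the step end? The ring closes with a reaction energy of -60.0 kcal/mol in electronic energy between the minima at the two ends of the path at ωB97M-V/def2-TZVP//B3LYP-D3(BJ)/def2-SVP in the gas phase.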